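The bonds we have to make and break come straight off the drawing: `COC(=O)[C:1]#[N+:4][N-:3]C.CO[C@@H](C)[CH:8]=[O:9]>>COC(=O)[C:1]1=[N:4][N:3](C)[C@H:8]([C@H](C)OC)[O:9]1`. Two bonds form, C1-O9 and N3-C8. No bond is lost outright as drawn, but C1-N4 drops to a double bond and O9-C8 drops to a single bond. We look at the left-hand side. C1 carries the ester group and a triple bond to N4, N4 carries the formal positive charge, and N3 carries the formal negative charge and a methyl group. In the other molecule C8 is the aldehyde carbon, double-bonded to O9 and joined to a carbon that bears a methoxy group and a methyl group. On the right, C1, N4, N3, C8 and O9 stand in a five-membered ring, with a double bond between C1 and N4.

The step drawn here, read from left to right, is a 1,3-dipolar cycloaddition of a nitrile imine to a carbonyl group.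

The saddle point and the minima on both sides are optimised at B3LYP-D3(BJ)/def2-SVP, and every other level here is a single point on those geometries. At the saddle point the reacting atoms form a ring of five atoms. How high does that saddle point stand above the two separated molecules? How high does it stand above the complex they form on approach? And what do the single points make of those same structures?

Here the level is B3LYP-D3(BJ)/def2-SVP in the gas phase, energies are told in electronic energy and a barrier is measured from the separated molecules, save where something else is named. For the climb from the separated molecules, the calculation finds a barrier that comes to 1.5 kcal/mol in electronic energy above the separated molecules at B3LYP-D3(BJ)/def2-SVP in the gas phase. The two partners also meet in a complex, and from there we read a barrier that comes to 7.9 kcal/mol in electronic energy above the complex of the two partners at B3LYP-D3(BJ)/def2-SVP in the gas phase. Counted from the complex of the two partners the barrier in electronic energy at B3LYP-D3(BJ)/def2-SVP in the gas phase is 6.4 kcal/mol higher than counted from the separated molecules. The depth of the complex is no sharp number here: in a double-zeta basis close partners borrow each other's basis functions, and that lowers both the complex and the transition state by a few kcal/mol against the separated molecules.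

Now we turn to the single points, and we begin with the one that keeps the functional and changes the basis set. It returns a barrier that comes to 1.2 kcal/mol in electronic energy above the separated molecules at B3LYP-D3(BJ)/6-31G(d)//B3LYP-D3(BJ)/def2-SVP in the gas phase. Counted from the complex, the same single point returns a barrier that comes to 7.3 kcal/mol in electronic energy above the complex of the two partners at B3LYP-D3(BJ)/6-31G(d)//B3LYP-D3(BJ)/def2-SVP in the gas phase. The remaining single point changes the functional on that same basis set, and there we have a barrier that comes to 4.2 kcal/mol in electronic energy above the separated molecules at M06-2X/6-31G(d)//B3LYP-D3(BJ)/def2-SVP in the gas phase.

Next we take the whole step, from the two reactants to the five-membered ring. For the level of the geometry we write down a -54.1 kcal/mol reaction energy in electronic energy between the separate, relaxed molecules of the two sides at B3LYP-D3(BJ)/def2-SVP in the gas phase. The first single point brings a -54.6 kcal/mol reaction energy in electronic energy between the separate, relaxed molecules of the two sides at B3LYP-D3(BJ)/6-31G(d)//B3LYP-D3(BJ)/def2-SVP in the gas phase. The second single point brings a -63.4 kcal/mol reaction energy in electronic energy between the separate, relaxed molecules of the two sides at M06-2X/6-31G(d)//B3LYP-D3(BJ)/def2-SVP in the gas phase.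

How far does each single point stand from the barrier at the level of the geometry? We take them in the same order. Set against B3LYP-D3(BJ)/def2-SVP, B3LYP-D3(BJ)/6-31G(d)//B3LYP-D3(BJ)/def2-SVP moves the barrier, counted from the separated molecules, by 0.3 kcal/mol: the two values count as about the same; both barriers are in electronic energy in the gas phase. For the second single point, set against B3LYP-D3(BJ)/def2-SVP, M06-2X/6-31G(d)//B3LYP-D3(BJ)/def2-SVP raises the barrier, counted from the separated molecules, by 2.7 kcal/mol; both barriers are in electronic energy in the gas phase. Outside that comparison, for steps of this kind the more reliable ωB97M-V/def2-TZVP puts the reaction energy about 4 kcal/mol higher than M06-2X/6-31G(d) does, which would make it about -59 kcal/mol for this step. ωB97M-V/def2-TZVP also gives this step a barrier of 5.5 kcal/mol above the separated molecules, though there it is not clearly the better level.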